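I start with the two molecules as drawn. The first is `C[CH:4]=[N+:2]=[N-:6]`. C4 carries a methyl group and one hydrogen, and it is double-bonded to N2. N2 bears the formal positive charge, the terminal N6 the formal negative one. The second molecule is `NC(=O)[CH:7]=[CH2:9]`. C7 carries the primary amide group; C9 is a plain methylene end.

Now the product, `C[C@H:4]1[N:2]=[N:6][CH2:9][C@@H:7]1C(N)=O`. C4 is bonded to C7. N6 is bonded to C9. So C4-C7 forms and N6-C9 forms, two new bonds, and a ring closes. I count the ring of the drawn product: C4, N2, N6, C9, C7, five members. The methyl-bearing carbon ends up next to the amide-bearing carbon. The methylene end goes to the terminal nitrogen. C4-N2 drops to a single bond. C7-C9 drops to a single bond. Both formal charges are gone in the product.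

At the saddle point the reacting atoms form a ring of five atoms, and in the optimised structure the amide carbonyl group is s-trans to the reacting C7-C9 double bond. Saddle point and minima were all optimised at B3LYP-D3(BJ)/def2-SVP. Every other level is a single point on those geometries.

What do I want to know? How high is the barrier at the geometry's own level? What does it become at each other level? How does the reaction energy come out? I fix the convention before any number: what follows is electronic energy at B3LYP-D3(BJ)/def2-SVP in the gas phase wherever nothing else is named, with each barrier counted from the separated molecules.

The geometry's own level comes up for me now. The climb comes out as a 7.0 kcal/mol barrier in electronic energy above the separated molecules at B3LYP-D3(BJ)/def2-SVP in the gas phase. Across the step I get a reaction energy of -36.2 kcal/mol in electronic energy between the separate, relaxed molecules of the two sides at B3LYP-D3(BJ)/def2-SVP in the gas phase.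

Next I take the dispersion term away. The single points yield a 14.5 kcal/mol barrier in electronic energy above the separated molecules at B3LYP/def2-SVP//B3LYP-D3(BJ)/def2-SVP in the gas phase. As for the term itself, at B3LYP-D3(BJ)/def2-SVP, in electronic energy, the D3(BJ) dispersion term lowers the barrier, counted from the separated molecules, by 7.5 kcal/mol. The products then lie at a reaction energy of -29.9 kcal/mol in electronic energy between the separate, relaxed molecules of the two sides at B3LYP/def2-SVP//B3LYP-D3(BJ)/def2-SVP in the gas phase.

Then the remaining level. There I find an 8.8 kcal/mol barrier in electronic energy above the separated molecules at M06-2X/6-311+G(d,p)//B3LYP-D3(BJ)/def2-SVP in the gas phase. The step as a whole has a reaction energy of -40.9 kcal/mol in electronic energy between the separate, relaxed molecules of the two sides at M06-2X/6-311+G(d,p)//B3LYP-D3(BJ)/def2-SVP in the gas phase. Against the geometry's own level, in electronic energy in the gas phase, the change from B3LYP-D3(BJ)/def2-SVP to M06-2X/6-311+G(d,p)//B3LYP-D3(BJ)/def2-SVP raises the barrier, counted from the separated molecules, by 1.8 kcal/mol.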